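Which groups sit at the reacting atoms of `C[C:4](C)=[N+:5]=[N-:7].C[C:6]#[C:1]C1OCCO1>>C[C:4]1(C)[N:5]=[N:7][C:1](C2OCCO2)=[C:6]1C`? C4 of the diazo compound carries two methyl groups and is doubly bonded to N5, which carries the positive formal charge; N7, at the end of the chain, carries the negative one. In the alkyne, C6 carries a methyl group, and C1 carries a dioxolane ring, joined through the ring carbon between its two oxygen atoms.

The step drawn here, read from left to right, is a 1,3-dipolar cycloaddition of a diazo compound to an alkyne.

Which bonds change, and between which atoms? Two bonds form: C4-C6 joins the substituted carbon of the diazo compound to the methyl-bearing alkyne carbon, and N7-C1 joins the end nitrogen to the alkyne carbon that bears the dioxolane ring. C4-N5 drops to a single bond. C6-C1, a triple bond in the alkyne, is drawn double in the product.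

What is new in the product? It holds a new five-membered ring of three carbon and two nitrogen atoms. C4 is now a saturated ring carbon, and N5 and N7 bear no formal charge.

Barriers from the complex of the two partners, in electronic energy, in the gas phase, on geometries optimised at B3LYP-D3(BJ)/def2-SVP. At B3LYP-D3(BJ)/def2-SVP this step's barrier is 17.7 kcal/mol, at B3LYP-D3(BJ)/def2-TZVP 17.6 kcal/mol: a move by -0.1 kcal/mol. In its class the 54 steps computed alike have a median move of +0.7 kcal/mol; eight of ten are found in the span from 0.0 kcal/mol to +1.2 kcal/mol: this step lies under the lower end of that span. The barrier at B3LYP-D3(BJ)/def2-TZVP of a next step computed alike is estimated by its barrier at B3LYP-D3(BJ)/def2-SVP with the class's median added, give or take 0.7 kcal/mol: of the steps counted, eight of ten or more bear that out. Left as it stands, this step's 17.7 kcal/mol at B3LYP-D3(BJ)/def2-SVP lies 0.1 kcal/mol from its barrier at B3LYP-D3(BJ)/def2-TZVP; after the median is added the sum, 18.4 kcal/mol, stands 0.8 kcal/mol away, outside the allowance; on this step the median added makes the miss larger, not smaller. The 54 steps counted do not include this step.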